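What could the forecaster see? The structures, the bonds that change, the level and the medium. It could see no number of the calculation: no energy, no length, no charge. I start where it started, with the drawing: `Clc1ccccc1[N:3]=[N+:9]=[N-:4].C[C:2]([N+](=O)[O-])=[CH2:7]>>C[C@:2]1([N+](=O)[O-])[N:4]=[N:9][N:3](c2ccccc2Cl)[CH2:7]1`.

The step drawn here, read from left to right, is a 1,3-dipolar cycloaddition of an azide to an alkene.

Partner A is `[N-:4]=[N+:9]=[N:3]c1ccccc1Cl`, which bears N3, N4 and N9, and partner B is `[CH2:7]=[C:2](C)[N+](=O)[O-]`, which bears C2 and C7.

I read the atoms one at a time. N3 carries the chlorophenyl ring. N9 sits in the middle of the azide chain, and N4 is its free end. C2 carries a methyl group and the nitro group. C7 is the methylene end of the alkene. Two bonds form: N3-C7 and N4-C2. The drawn C7-C2 double bond drops to a single bond, and so does N3-N9. The new ring has five atoms: C2, N4, N9, N3 and C7. That is all the drawing gives me.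

Now the forecaster's line of thought. The forecaster reasoned that the nitro group would make C7 strongly electrophilic. It expected the aryl ring to leave N3 a reasonable nucleophilic end. The forecaster expected N4 to meet a carbon bearing both a methyl group and a nitro group. The forecaster expected N3-C7 to be clearly ahead at the saddle point, and it expected N4-C2 to trail at a greater distance. The forecaster reasoned that the nitro group would pull down the frontier orbital of the alkene and reduce the electronic mismatch with the azide. It guessed one figure for the barrier above the complex. The forecaster pictured the alkene only partly pyramidalized. It concluded that the saddle point would be central.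

Now the calculation, step by step. The path runs in one stage.

I take the bond at the aryl nitrogen. The optimised structure has N3-C7 at 2.04 Å at the transition state. The forecast of 2.05 Å for N3-C7 was 0.01 Å too long, which counts as a hit.

Now the nitrogen at the free end of the chain. Its contact with the substituted carbon is N4-C2 at 2.19 Å. The forecast of 2.45 Å for N4-C2 was 0.26 Å too long.

For scale, the path ends with N3-C7 at 1.47 Å at the product end of the path and N4-C2 at 1.49 Å.

Lengths alone are not enough, so I need a second measure. The charges are IAO charges and the bond orders are of Wiberg's kind, in the IAO basis, at B3LYP-D3(BJ)/def2-SVP. The new bonds carry a bond order of 0.39 for N3-C7 at the transition state and a bond order of 0.32 for N4-C2. The bonds of the two partners carry a bond order of 1.37 for N3-N9, a bond order of 1.46 for C7-C2 and a bond order of 2.14 for N4-N9.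

How far along is that? N3-C7 stands at 40% of its change in bond order. N4-C2 stands at 32% of its change in bond order. The two forming bonds have made 36% of their change in bond order on average. The blind forecast that the transition state would be central does not hold: the saddle point is early.

Which pair of frontier orbitals stands closer? The gap from the HOMO of partner B to the LUMO of partner A at B3LYP-D3(BJ)/def2-SVP, 6.8 eV, is larger than the gap from the HOMO of partner A to the LUMO of partner B at B3LYP-D3(BJ)/def2-SVP, 3.9 eV. I turn to the charge on each partner. Partner A has given up 0.04 e of charge at the transition state. Partner B has taken up 0.04 e of charge at the transition state.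

Energies remain, and I need a convention for them. The level is ωB97M-V/def2-TZVP//B3LYP-D3(BJ)/def2-SVP in the gas phase and the energies are given in electronic energy, unless something else is named; a barrier is counted from the complex of the two partners.

What does the bending cost? The electronic distortion energy of partner A at B3LYP-D3(BJ)/def2-SVP in the gas phase, 19.9 kcal/mol, is larger than that of partner B, 8.5 kcal/mol. Against that stands an electronic interaction energy of -17.7 kcal/mol between the two distorted partners at the transition state at B3LYP-D3(BJ)/def2-SVP in the gas phase. The 19.9 kcal/mol of electronic energy to distort partner A, the 8.5 kcal/mol of electronic energy to distort partner B and the electronic interaction energy of -17.7 kcal/mol between them add up to the barrier of 10.7 kcal/mol in electronic energy above the separated molecules at B3LYP-D3(BJ)/def2-SVP in the gas phase.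

I look at the far end of the path next. The ring closes with a reaction energy in electronic energy between the minima at the two ends of the path at ωB97M-V/def2-TZVP//B3LYP-D3(BJ)/def2-SVP in the gas phase that comes to -23.6 kcal/mol.

One question is left: how high is the climb? The calculation gives a barrier in electronic energy above the complex of the two partners at ωB97M-V/def2-TZVP//B3LYP-D3(BJ)/def2-SVP in the gas phase that comes to 20.8 kcal/mol. The blind forecast of 16.0 kcal/mol for the barrier in electronic energy above the complex of the two partners at ωB97M-V/def2-TZVP//B3LYP-D3(BJ)/def2-SVP in the gas phase was 4.8 kcal/mol too low.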